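Start with what hangs on the reacting carbons. In the diene `[CH2:3]=[CH:2]/[CH:8]=[CH:1]/Br`, C1 carries the bromine and C3 is a plain methylene end; C8 and C2 lie between them. In the alkene partner `CO/[CH:7]=[CH:6]/C=O`, C7 bears the methoxy group and C6 bears the aldehyde group. The product `CO[C@@H]1[C@H](Br)C=CC[C@H]1C=O` is a cyclohexene with bromine, methoxy and aldehyde on three neighbouring ring carbons.

Reading the labelled equation `Br/[CH:1]=[CH:8]/[CH:2]=[CH2:3].CO/[CH:7]=[CH:6]/C=O>>CO[C@@H:7]1[C@H:1](Br)[CH:8]=[CH:2][CH2:3][C@H:6]1C=O`, two bonds form: C3-C6 is a new bond, and C1-C7 is a new bond. C3-C2, C8-C1 and C6-C7 each drop to a single bond, while C2-C8 rises to a double bond. At the saddle point the reacting atoms make a ring of six atoms, the approach is exo and the diene is s-cis. The geometries of that saddle point and of the minima on either side were optimised at B3LYP-D3(BJ)/def2-SVP; each other level is a single point on those structures.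

How high is the climb, and by how much does the answer differ from one level to another? On conventions, energies are given in electronic energy at B3LYP-D3(BJ)/def2-SVP in the gas phase, unless something else is named, and a barrier is counted from the separated molecules.

The shifts come before the barriers, beginning with a change of basis set alone: going from B3LYP-D3(BJ)/def2-SVP to B3LYP-D3(BJ)/6-31G(d)//B3LYP-D3(BJ)/def2-SVP, in electronic energy in the gas phase, moves the barrier, counted from the separated molecules, by 0.8 kcal/mol, which counts as about the same. Next in the series, going from B3LYP-D3(BJ)/def2-SVP to PBE0-D3(BJ)/def2-TZVP//B3LYP-D3(BJ)/def2-SVP, in electronic energy in the gas phase, raises the barrier, counted from the separated molecules, by 1.7 kcal/mol. For the third level, going from B3LYP-D3(BJ)/def2-SVP to M06-2X/def2-TZVP//B3LYP-D3(BJ)/def2-SVP, in electronic energy in the gas phase, raises the barrier, counted from the separated molecules, by 5.9 kcal/mol. Two levels remain. In the calculation, going from B3LYP-D3(BJ)/def2-SVP to ωB97X-D/def2-SVP//B3LYP-D3(BJ)/def2-SVP, in electronic energy in the gas phase, raises the barrier, counted from the separated molecules, by 3.8 kcal/mol. Finally, going from B3LYP-D3(BJ)/def2-SVP to ωB97X-D/def2-TZVP//B3LYP-D3(BJ)/def2-SVP, in electronic energy in the gas phase, raises the barrier, counted from the separated molecules, by 8.5 kcal/mol.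

Now the barriers themselves, for anyone who has to quote one: with the saddle point and the minima on both sides kept as optimised at B3LYP-D3(BJ)/def2-SVP, the barrier in electronic energy above the separated molecules in the gas phase comes to 18.9 kcal/mol at B3LYP-D3(BJ)/def2-SVP, 18.1 kcal/mol at B3LYP-D3(BJ)/6-31G(d), 24.7 kcal/mol at M06-2X/def2-TZVP, 20.6 kcal/mol at PBE0-D3(BJ)/def2-TZVP, 22.7 kcal/mol at ωB97X-D/def2-SVP and 27.3 kcal/mol at ωB97X-D/def2-TZVP.

What does the ring closure give back? At the geometry's own level the calculation finds a -38.2 kcal/mol reaction energy in electronic energy between the separate, relaxed molecules of the two sides at B3LYP-D3(BJ)/def2-SVP in the gas phase. The other basis set yields a -38.1 kcal/mol reaction energy in electronic energy between the separate, relaxed molecules of the two sides at B3LYP-D3(BJ)/6-31G(d)//B3LYP-D3(BJ)/def2-SVP in the gas phase. Then comes a -39.9 kcal/mol reaction energy in electronic energy between the separate, relaxed molecules of the two sides at PBE0-D3(BJ)/def2-TZVP//B3LYP-D3(BJ)/def2-SVP in the gas phase. The next single points return a -37.3 kcal/mol reaction energy in electronic energy between the separate, relaxed molecules of the two sides at M06-2X/def2-TZVP//B3LYP-D3(BJ)/def2-SVP in the gas phase. The last two entries are a -44.8 kcal/mol reaction energy in electronic energy between the separate, relaxed molecules of the two sides at ωB97X-D/def2-SVP//B3LYP-D3(BJ)/def2-SVP in the gas phase and a -36.7 kcal/mol reaction energy in electronic energy between the separate, relaxed molecules of the two sides at ωB97X-D/def2-TZVP//B3LYP-D3(BJ)/def2-SVP in the gas phase.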